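The bonds at stake in `CC(C)[O:2][C:4]1(CCC#N)[N:7]=[N:3]1>>CC(C)[O:2][C:4]CCC#N.[N:7]#[N:3]` are C4-N7 and C4-N3, and both break. In the drawing no new bond forms. The step drawn here, read from left to right, is a loss of dinitrogen from a diazirine to a carbene. On the left, C4 stands in a ring of three atoms with N7 and N3, and it also carries the isopropoxy group through O2 and a chain of two methylene groups ending in the cyano group. On the right, C4 keeps those two substituents, and N7 and N3 leave as dinitrogen. N7-N3 is drawn double in the ring and triple in the departing molecule.

One saddle point can carry several barriers, all of them correct, and each needs its kind of energy named. How high does the saddle point between these two ends lie? Does that height stay one number, or does it depend on the kind of energy quoted? And where does the step end relative to its start?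

As a common footing, unless something else is named, an energy here is an electronic energy at ωB97M-V/def2-TZVP on geometries from B3LYP-D3(BJ)/def2-SVP in the gas phase and a barrier is counted from the reactant at its lowest located minimum. On this footing the step meets a barrier that comes to 29.5 kcal/mol above the reactant at its lowest located minimum, in electronic energy at ωB97M-V/def2-TZVP//B3LYP-D3(BJ)/def2-SVP in the gas phase. Zero-point energy is the vibrational energy that a molecule retains even in its lowest vibrational state. With this term in place, the step shows a barrier that comes to 27.6 kcal/mol above the reactant at its lowest located minimum, in electronic energy with zero-point energy at ωB97M-V/def2-TZVP//B3LYP-D3(BJ)/def2-SVP in the gas phase. Seen as a shift, going from electronic energy to electronic energy with zero-point energy at B3LYP-D3(BJ)/def2-SVP in the gas phase lowers the barrier, counted from the reactant at its lowest located minimum, by 1.9 kcal/mol. Thermal corrections then lead to a barrier that comes to 27.7 kcal/mol above the reactant at its lowest located minimum, in enthalpy at ωB97M-V/def2-TZVP//B3LYP-D3(BJ)/def2-SVP in the gas phase. The series continues with a barrier that comes to 27.8 kcal/mol above the reactant at its lowest located minimum, in free energy (harmonic, 1 atm) at ωB97M-V/def2-TZVP//B3LYP-D3(BJ)/def2-SVP in the gas phase. The treatment of the low modes is a choice of its own, and the calculation reports a barrier that comes to 27.5 kcal/mol above the reactant at its lowest located minimum, in free energy (low modes after Grimme, 1 atm) at ωB97M-V/def2-TZVP//B3LYP-D3(BJ)/def2-SVP in the gas phase. The standard state is a further choice, and the harmonic treatment carries a barrier that comes to 27.8 kcal/mol above the reactant at its lowest located minimum, in free energy (harmonic, 1 M) at ωB97M-V/def2-TZVP//B3LYP-D3(BJ)/def2-SVP in the gas phase. The low-mode treatment carries a barrier that comes to 27.5 kcal/mol above the reactant at its lowest located minimum, in free energy (low modes after Grimme, 1 M) at ωB97M-V/def2-TZVP//B3LYP-D3(BJ)/def2-SVP in the gas phase.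

The step ends on a reaction energy that comes to -3.0 kcal/mol between the minima at the two ends of the path, in electronic energy at ωB97M-V/def2-TZVP//B3LYP-D3(BJ)/def2-SVP in the gas phase. The same two ends show a reaction energy that comes to 1.9 kcal/mol between the minima at the two ends of the path, in electronic energy at B3LYP-D3(BJ)/def2-SVP in the gas phase.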